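The bonds to be made and broken in `CC(=O)OC[S@@:8]([CH2:7][C:2](C)=[CH2:3])=[N:9]C(C)=O>>CC(=O)OC[S:8][N:9](C(C)=O)[CH2:3][C:2](C)=[CH2:7]` are these: C3-N9 forms and C7-S8 breaks. As drawn, from left to right, this step is a [2,3] rearrangement of an allyl sulfilimine to an N-allyl sulfenamide. The reactant, `[CH2:3]=[C:2](C)[CH2:7][S@:8](COC(C)=O)=[N:9]C(C)=O`, is a neutral sulfilimine. Its sulfur S8 is drawn as a stereocentre and has three partners: the methylene carbon C7, the acetoxymethyl group through that group's methylene carbon, and N9 through a double bond. N9 bears an acetyl group and has S8 as its one other partner. C7 is joined to C2, which bears a methyl group and is drawn double to the methylene end C3. The product, `[CH2:7]=[C:2](C)[CH2:3][N:9]([S:8]COC(C)=O)C(C)=O`, is a sulfenamide. Its S8 has two partners, the acetoxymethyl group and N9, and is drawn with no stereo mark. The sulfur-nitrogen bond is drawn single on this side. N9 has three partners here: S8, C3 and the carbonyl carbon of the acetyl group. Along the three-carbon chain, C3-C2 drops to a single bond and C2-C7 rises to a double bond, with C7 as the new methylene end. Each reaction energy is taken between the reactant and the product, each at its lowest located minimum; electronic energies in the gas phase are used throughout; the two levels differ in how the energy is computed, not in the structures: the geometries are those of B3LYP-D3(BJ)/def2-SVP. For this step the calculation gives a reaction energy of -32.8 kcal/mol at B3LYP-D3(BJ)/def2-SVP and of -24.7 kcal/mol at ωB97M-V/def2-TZVP: a shift of +8.1 kcal/mol. In this class, with 70 steps counted, the median shift is +6.8 kcal/mol and eight of ten fall between +5.8 kcal/mol and +8.2 kcal/mol; among those counted, this step lies inside that span. As to a further step of the class, its reaction energy at B3LYP-D3(BJ)/def2-SVP plus 6.8 kcal/mol stands for the one at ωB97M-V/def2-TZVP, with a margin of 1.4 kcal/mol (how far that span reaches from its median); the margin tells how well the one level can stand in for the other in this class, not how accurate either is. Applied to this step, the rule turns -32.8 kcal/mol into -26.0 kcal/mol (plus 6.8 kcal/mol), where ωB97M-V/def2-TZVP gives -24.7 kcal/mol; the two values lie 1.3 kcal/mol apart, inside the margin; taken over unchanged, the value at B3LYP-D3(BJ)/def2-SVP would lie 8.1 kcal/mol from the one at ωB97M-V/def2-TZVP.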